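Let us draw the ring on the board and read off what hangs on it. We take the methoxymethyl member as our drawing, `COC[C@@H:5]1[CH:1]=[C:4](OC)[C:2]1=O`. The reactant is a four-membered carbocycle. Going round it we meet C5, C1, C4 and C2, and then C5 again. C2 carries the carbonyl oxygen. C4 carries a methoxy group and a double bond to C1, and C1 carries a hydrogen. C5 is the one saturated carbon of the ring: it holds a hydrogen and the group that varies, and it is bonded to C1 on one side and to the carbonyl carbon C2 on the other. C4 and C5 have no bond to each other; they stand diagonally across the ring as drawn.

All five members share that frame, and all five share one reaction, which we write out once: `COC[C@@H:5]1[CH:1]=[C:4](OC)[C:2]1=O>>COC/[CH:5]=[CH:1]/[C:4](OC)=[C:2]=O`. One bond breaks, C2-C5, and none forms. The ring opens to a chain. C4-C1 drops to a single bond. C1-C5 rises to a double bond. C2-C4 rises to a double bond as well, and C2 keeps its double bond to oxygen. Now look at where the varied group stands relative to all this. It sits directly on C5, one end of the bond that breaks, and in the product that same carbon is doubly bonded. The methoxy group sits on C4, next to C2, the other end of that bond, and it is the same in every member.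

Here are the other four reactants: the acetyl(methyl)amino member `CO[C:4]1=[CH:1][C@H:5](N(C)C(C)=O)[C:2]1=O`, the cyclopropyl member `CO[C:4]1=[CH:1][C@@H:5](C2CC2)[C:2]1=O`, the fluoro member `CO[C:4]1=[CH:1][C@@H:5](F)[C:2]1=O` and the phenoxy member `CO[C:4]1=[CH:1][C@H:5](Oc2ccccc2)[C:2]1=O`. Let us sort all five by the atom bonded to C5. In the methoxymethyl and cyclopropyl members that atom is a carbon. In the first of these it is a methylene carbon carrying a methoxy group. The cyclopropyl group is a three-membered ring, and one of its carbons makes the attachment. The acetyl(methyl)amino member puts a nitrogen on C5, and that nitrogen carries a methyl group and an acetyl group. The phenoxy member puts an oxygen there, and the oxygen carries a benzene ring. The fluoro member puts a fluorine there, a lone atom with nothing beyond it. That gives two members with a carbon on C5 and three with a heteroatom.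

What do we want to know? How high is the barrier to opening the ring, and how much does it move with the atom on C5? Do the two carbon groups stay side by side? Do the nitrogen, oxygen and fluorine groups go as one, or does one of them stand apart? And what else changes from member to member along with the barrier?

Now to the energies: energies are given in electronic energy at ωB97M-V/def2-TZVP//B3LYP-D3(BJ)/def2-SVP in the gas phase, unless something else is named, and a barrier is counted from the reactant at its lowest located minimum. We begin with the nitrogen group, where the lowest barrier in electronic energy above the reactant at its lowest located minimum at ωB97M-V/def2-TZVP//B3LYP-D3(BJ)/def2-SVP in the gas phase in the series is 28.1 kcal/mol, for the acetyl(methyl)amino member. Turning to a carbon on C5, the calculation finds a 33.1 kcal/mol barrier in electronic energy above the reactant at its lowest located minimum at ωB97M-V/def2-TZVP//B3LYP-D3(BJ)/def2-SVP in the gas phase for the methoxymethyl member. The second carbon group goes on the board beside the fluorine: the barrier in electronic energy above the reactant at its lowest located minimum at ωB97M-V/def2-TZVP//B3LYP-D3(BJ)/def2-SVP in the gas phase for the cyclopropyl member, 32.1 kcal/mol, and that for the fluoro member, 32.3 kcal/mol, are about the same. The oxygen on C5 comes with a 31.4 kcal/mol barrier in electronic energy above the reactant at its lowest located minimum at ωB97M-V/def2-TZVP//B3LYP-D3(BJ)/def2-SVP in the gas phase for the phenoxy member. Over the whole set we note a range of 5.0 kcal/mol between the lowest and the highest value of the barrier in electronic energy above the reactant at its lowest located minimum at ωB97M-V/def2-TZVP//B3LYP-D3(BJ)/def2-SVP in the gas phase in the series.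

One other quantity next. Each ring has its open chain as product, and we can set the two sides against each other as relaxed molecules. How does the chain stand against the ring, member by member? In rising order of the reaction energy in electronic energy between the separate, relaxed molecules of the two sides at ωB97M-V/def2-TZVP//B3LYP-D3(BJ)/def2-SVP in the gas phase: the acetyl(methyl)amino member, 8.8 kcal/mol; the cyclopropyl member, 11.5 kcal/mol; the methoxymethyl member, 13.2 kcal/mol, and the phenoxy member, 13.3 kcal/mol, about the same; the fluoro member, 14.7 kcal/mol.

Now the bond that breaks. How long is C2-C5 at the saddle point in each member? The optimised structures have a C2-C5 distance of 2.21 Å at the transition state of the methoxymethyl member, a C2-C5 distance of 2.18 Å at the transition state of the acetyl(methyl)amino member and a C2-C5 distance of 2.19 Å at the transition state of the cyclopropyl member. The remaining pair has a C2-C5 distance of 2.19 Å at the transition state of the fluoro member and a C2-C5 distance of 2.20 Å at the transition state of the phenoxy member.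

One question remains on these saddle points: how far has the whole change come when the top of the path is reached? For that we need one more scale: bond orders are Wiberg bond orders in the IAO basis, at B3LYP-D3(BJ)/def2-SVP. On that scale, the transition state is late in all five members.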